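In `C=C[C:8]#[N+:4][O-:2].C1CC[C:9](=[S:7])C1>>C=C[C:8]1=[N:4][O:2][C:9]2(CCCC2)[S:7]1`, the bonds to be made are C8-S7 and O2-C9, and what is given up is multiple bonding in C8-N4 and S7-C9. As drawn, from left to right, this step is a 1,3-dipolar cycloaddition of a nitrile oxide to a thiocarbonyl group. Two molecules stand on the left. One is a nitrile oxide: C8 carries a vinyl group and is triply bonded to N4, which bears a formal positive charge, and N4 is bonded to O2, which bears a formal negative charge. The other is cyclopentanethione, a ring of five carbons in which C9 is double-bonded to S7 and flanked by two methylene groups. One molecule stands on the right, a spiro compound whose two rings of five atoms share C9. The new ring runs from C8 through N4, O2, C9 and S7 back to C8, and it holds one oxygen, one sulfur and one nitrogen. C8-N4 drops to a double bond, and S7-C9 drops to a single bond. N4 and O2 carry no formal charge in the product. Each reaction energy is taken between the separate, relaxed molecules of the two sides; electronic energies in the gas phase are used throughout; both levels are run on one set of geometries, from B3LYP-D3(BJ)/def2-SVP. At B3LYP-D3(BJ)/def2-SVP this step's reaction energy is -39.4 kcal/mol; at ωB97M-V/def2-TZVP it is -46.8 kcal/mol; the shift is -7.4 kcal/mol. In this class, with 71 steps counted, shifts run from -9.4 kcal/mol to -6.5 kcal/mol in eight cases of ten, with a median of -7.5 kcal/mol; this step, one of those counted, lies inside that span. With a further step of this class in hand, the reaction energy at ωB97M-V/def2-TZVP is estimated as the one at B3LYP-D3(BJ)/def2-SVP less 7.5 kcal/mol, usually to within 1.9 kcal/mol (how far the span above reaches from its median); such a margin covers the move from one level to the other and says nothing of the error left at the second. This step by the rule: -39.4 kcal/mol less 7.5 kcal/mol comes to -46.9 kcal/mol; the value computed at ωB97M-V/def2-TZVP is -46.8 kcal/mol; the difference, 0.1 kcal/mol, is inside the margin.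

How often such an estimate holds was counted on some computed cases of the class; for further cases it may hold less often.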